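What happens to the bonds in `N#Cc1ccc([C@@H:7]2[CH:5]=[CH:1][CH2:9][C:8](=O)[O:3]2)cc1>>N#Cc1ccc(/[CH:7]=[CH:5]\[CH:1]=[CH2:9])cc1.O=[C:8]=[O:3]`, and how far along its path does the saddle point of this step lie?

Two bonds have to break, C9-C8 and C7-O3, and both of them belong to the ring of the reactant. As drawn, from left to right, this step is a retro-hetero-Diels-Alder loss of carbon dioxide from a 3,6-dihydro-2-pyranone to a diene. Let us walk round that reactant, `N#Cc1ccc([C@@H:7]2[CH:5]=[CH:1][CH2:9][C:8](=O)[O:3]2)cc1`, atom by atom.

It is a six-membered ring with one oxygen in it. Start at O3, the ring oxygen. O3 is joined to C8 on one side and to C7 on the other, so it is the single-bonded oxygen of a cyclic ester. C8 is the carbonyl carbon of that ester: it carries a doubly bonded oxygen outside the ring, and that oxygen stays on C8 into the product. Next to C8 stands C9, a methylene carbon with two hydrogens and no other group. C9 is joined to C1. C1 and C5 share the ring's carbon-carbon double bond, and each of them bears one hydrogen. C7 completes the ring: it joins C5 to O3, bears one hydrogen and carries the aryl group, a benzene ring with a cyano group para to C7. C7 is the one stereocentre of the reactant. Apart from the carbonyl oxygen on C8, this aryl group is the only substituent on the reacting atoms. Neither side of the arrow carries a formal charge.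

Now take the changes one at a time. C9-C8 breaks, and C9-C1 rises to a double bond. C7-O3 breaks, and C5-C7 rises to a double bond. Between these two new double bonds, C1-C5 drops to a single bond. On the other side of the ring, O3-C8 rises to a double bond, and C8 with its two oxygens leaves as carbon dioxide, `O=C=O`.

The four carbons C7, C5, C1 and C9 stay joined in a chain and make up the diene `N#Cc1ccc(/[CH:7]=[CH:5]\[CH:1]=[CH2:9])cc1`. One molecule has become two, and the ring is gone. C9 is the methylene end of the diene. C7 is its other end, now without a stereocentre, and it still bears one hydrogen and the aryl group. As drawn, the aryl group and C1 stand cis across C5-C7. The cyano group stands on the benzene ring on both sides of the arrow, para to C7.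

At B3LYP-D3(BJ)/def2-SVP in the gas phase: electronic energies, counted from the minimum at the reactant end of the path; a bond's progress is the share made of its change in Wiberg bond order between the path's two ends. 38.1 kcal/mol is the barrier, -2.4 kcal/mol the reaction energy. At the saddle point C9-C8 measures 1.78 Å (bond order 0.60) and C7-O3 measures 2.23 Å (bond order 0.24). There the two breaking bonds have come 56% of their way on the mean; in its class, 409 steps computed alike, the median is 53% and eight of ten lie between 50% and 56%: this step lies at the upper edge of that span, within a point of its end. Cut in two at their median reaction energy, -0.4 kcal/mol, these steps stand so: the half with the lower reaction energies has its saddle points at a median of 53%, the other half at 54%: within a point of each other: in this class the two halves do not part; this step is of the half with the lower reaction energies. Over 87 classes computed alike the classes' saddle points lie at a median of 27% in the most downhill third of the classes, by their median reaction energies (-107.9 kcal/mol to -31.5 kcal/mol), of 39% in the middle third and of 51% in the third at the uphill end (-9.5 kcal/mol to +39.7 kcal/mol); this step's class, at -0.4 kcal/mol, stands in the last third; for related steps textbooks know this direction, the more downhill the earlier the saddle point, as the Hammond postulate. Over the steps of this step's class the bond in C9-C8's place is the further along at the saddle point in 0 of every 100, the one in C7-O3's place in 100; in 0 the two are level or no call can be made; in this step C7-O3 is the further along. A next step of this step's class has 3 points to allow for around the class's median: eight of ten or more of its steps keep within that. With the geometries unchanged, a better level, ωB97M-V/def2-TZVP, gives this step a barrier of 46.1 kcal/mol.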